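The first thought comes from the drawing itself: `C/[C:9]([CH3:5])=[C:7](\C)[C:2](c1ccccc1)=[O:8]>>C[C:9](=[CH2:5])/[C:7](C)=[C:2](/c1ccccc1)[OH:8]`. The forecaster pictured H5 travelling from the methyl carbon C5 over C9, C7 and C2 to the carbonyl oxygen O8, all within one closed cycle of atoms. The structures alone show what has to change. H5-C5 breaks and H5-O8 forms. C5-C9 rises to a double bond and C7-C2 rises to a double bond, while C9-C7 drops to a single bond and C2-O8 drops to a single bond. C9 carries two methyl groups in the drawing, and C5 is the one that gives up H5. C7 keeps its own methyl group and C2 keeps its phenyl ring.

The step drawn here, read from left to right, is a [1,5] sigmatropic shift of hydrogen from a methyl group, cis to the carbonyl group, to the oxygen of an enone or enal, giving a dienol.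

The forecaster reasoned that a strong carbon-hydrogen bond must break while the new oxygen-hydrogen bond is only partly formed, and that the chain must fold into a cycle at some cost in conjugation. Both costs should add to the barrier. The forecaster thought that the methyl groups around the alkene twisted the enone and weakened its conjugation. That twist should make the cyclic arrangement slightly cheaper to reach. The phenyl group on C2 was thought to stabilise the emerging double bond by conjugation. The forecaster judged the dienol less stable than the ketone because a carbon-oxygen double bond would be given up for a carbon-carbon one. The forecaster concluded that the step should be endothermic and that the transition state should lie late, with the hydrogen nearer to oxygen than to carbon. The forecaster inferred a figure for the barrier and a length for each of the two bonds to H5.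

The calculation takes up the same questions in turn, beginning with the energy. For everything that comes next, the level is ωB97M-V/def2-TZVP//B3LYP-D3(BJ)/def2-SVP in the gas phase, the energies are given in electronic energy and a barrier is counted from the reactant at its lowest located minimum, unless something else is named. For this step the calculation arrives at a barrier that comes to 32.2 kcal/mol above the reactant at its lowest located minimum, in electronic energy at ωB97M-V/def2-TZVP//B3LYP-D3(BJ)/def2-SVP in the gas phase. The blind forecast of 33.0 kcal/mol for the barrier in electronic energy above the reactant at its lowest located minimum at ωB97M-V/def2-TZVP//B3LYP-D3(BJ)/def2-SVP in the gas phase came out 0.8 kcal/mol too high, which counts as a hit. Between the two ends of the path lies a reaction energy that comes to 10.8 kcal/mol between the reactant and the product, each at its lowest located minimum, in electronic energy at ωB97M-V/def2-TZVP//B3LYP-D3(BJ)/def2-SVP in the gas phase.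

The geometry comes next, beginning at the saddle point itself. The optimised structure has a single imaginary frequency of 1772i cm-1. H5-C5 makes up 45% of the stretching of the two forming and breaking bonds in the imaginary mode, and H5-O8 makes up 55% of the stretching of the two forming and breaking bonds in the imaginary mode. On the carbon side, the path starts from H5-C5 measuring 1.10 Å at the reactant end of the path, and the saddle point has H5-C5 measuring 1.37 Å at the transition state. The forecast of 1.40 Å for H5-C5 came out 0.03 Å too long, which counts as a hit. On the oxygen side, the path ends with H5-O8 measuring 0.97 Å at the product end of the path, and the saddle point has H5-O8 measuring 1.25 Å at the transition state. The forecast of 1.28 Å for H5-O8 came out 0.03 Å too long, which counts as a hit.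

Lengths give one view of the structure, and the electrons give another. Here charges are IAO charges and bond orders are Wiberg bond orders in the IAO basis, at B3LYP-D3(BJ)/def2-SVP. The hydrogen in transit shows a charge of 0.14 e on H5 at the reactant end of the path and a charge of 0.27 e on H5 at the transition state. The carbon it leaves shows a charge of -0.39 e on C5 at the reactant end of the path and a charge of -0.46 e on C5 at the transition state. The oxygen it approaches shows a charge of -0.42 e on O8 at the reactant end of the path and a charge of -0.44 e on O8 at the transition state.

The bond orders at the saddle point cover all six bonds of the cycle. The two bonds to the hydrogen stand at H5-C5 with a bond order of 0.44 and H5-O8 with a bond order of 0.41. On the methyl side of the chain the calculation has C5-C9 with a bond order of 1.36 and C9-C7 with a bond order of 1.35. On the carbonyl side it has C7-C2 with a bond order of 1.34 and C2-O8 with a bond order of 1.39.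

How far have the bonds come at that point? H5-C5 has made 55% of its change in bond order, and H5-O8 has made 51% of its change in bond order. On average the two forming and breaking bonds stand at 53% of their change in bond order. At the transition state, H5-C5 and H5-O8 are about equally far along. Along the path the bonds change in one stage. As to the position of the transition state on the path, the blind forecast that the transition state would be late does not hold: this is a central transition state.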